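`C/[N+:7]([CH2-:5])=[CH:6]\[C:4](C)=O.N#CC[CH:3]=[CH2:8]>>C[N:7]1[CH2:5][C@H:3](CC#N)[CH2:8][C@@H:6]1[C:4](C)=O`

`CC(=O)/[CH:6]=[N+:7](\C)[CH2-:5].C[CH:3]=[CH2:8]>>CC(=O)[C@@H:6]1[N:7](C)[CH2:5][C@H:3](C)[CH2:8]1`

Taken from left to right as drawn, each of the two reactions is a 1,3-dipolar cycloaddition of an azomethine ylide to an alkene.

One swap between the two drawings: the cyanomethyl member has a cyanomethyl group on C3 where the methyl member has a methyl group. Left-hand side, both members: an azomethine ylide, with a formal minus on the methylene carbon C5, a formal plus on N7, a methyl group on N7, a double bond from N7 to C6, and an acetyl group joined to C6 through its carbonyl carbon C4. Beside it stands an alkene whose double bond joins C3 to the terminal carbon C8. Right-hand side: one uncharged molecule, a saturated five-membered ring running N7, C5, C3, C8, C6. New on the right are C6-C8 and C5-C3. C8-C3 drops to a single bond, and the double bond at N7 is a single bond on the right as well. Now the changed group: C3 is itself an atom whose bonds change, and the group sits directly on it on both sides, on an alkene carbon on the left and on a ring carbon next to C5 and C8 on the right. In the cyanomethyl member a methylene carbon stands on C3, and the cyano group hangs on that methylene carbon.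

One definition serves both members: right-hand side less left-hand side, taken between the separate, relaxed molecules of the two sides; the structures of reactants and products were optimised once, at B3LYP-D3(BJ)/def2-SVP, and both levels use them; reaction energies are ranked with their signs, the more negative being the lower, and not ranked at 1.0 kcal/mol or less apart; gas phase and electronic energy are common to the four reaction energies.

Taken at B3LYP/def2-SVP, the reaction energy is -46.5 kcal/mol in the cyanomethyl member's case and -45.2 kcal/mol in the methyl member's, so that the cyanomethyl member lies 1.3 kcal/mol lower.

The reaction energies at B3LYP-D3(BJ)/def2-SVP are -55.0 kcal/mol (the cyanomethyl member) and -53.1 kcal/mol (the methyl member), so that the cyanomethyl member lies 1.9 kcal/mol lower.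

Run the methyl member's reaction forwards and the cyanomethyl member's backwards, on paper: the energy of that exchange is the methyl member's reaction energy less the cyanomethyl member's.

As the level changes, the cyanomethyl member's reaction energy shifts by -8.5 kcal/mol, the methyl member's by -7.9 kcal/mol; with its sign, the difference is +1.3 kcal/mol before and +1.9 kcal/mol after the change, 0.6 kcal/mol apart.

For this class the count runs over 603 pairs, which draw on 487 reactions: this change of level shifts a reaction energy by 7.7 kcal/mol and the difference within a pair by 0.8 kcal/mol, median sizes; in eight pairs out of ten the difference changes by at most 1.4 kcal/mol; for the 487 pairs that can be ranked at B3LYP/def2-SVP, the ranking at B3LYP-D3(BJ)/def2-SVP is the same in 442, reversed in 2 and too close to call in 43; the pairs counted for the class include this pair.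

Given a further pair from this class, take the difference at B3LYP-D3(BJ)/def2-SVP to be its value at B3LYP/def2-SVP: within 1.4 kcal/mol of that value eight times out of ten; the lower member stays the lower in 442 of 487 pairs that can be ranked; for a single reaction energy the median shift is 7.7 kcal/mol: at least twice a difference's 0.8 kcal/mol; what is measured is the change of level, not the error of either level.

Carried over unchanged, this pair's difference would be off by 0.6 kcal/mol, within the 1.4 kcal/mol allowed; and the cyanomethyl member keeps the lower reaction energy from B3LYP/def2-SVP to B3LYP-D3(BJ)/def2-SVP.

How often such an estimate holds was counted on some computed cases of the class; for further cases it may hold less often.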